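Groups at the reacting atoms, as drawn in `C[N+:4](C)([C@@H:7](c1ccccc1F)[CH:6]=[CH2:8])[O-:5]>>C[N:4](C)[O:5][CH2:8]/[CH:6]=[CH:7]/c1ccccc1F`: N4 bears two methyl groups, O5 and C7, with a formal positive charge on N4 and a formal negative charge on O5. As drawn, from left to right, this step is a [2,3]-Meisenheimer rearrangement of an allylic amine oxide. C7 is the stereocentre of the reactant: it bears one hydrogen, an ortho-fluorophenyl group, N4 and C6. C6 is the inner carbon of a vinyl group, and C8 is its methylene end, doubly bonded to C6. O5 has its one bond to N4 and none to carbon. Now the changes, straight from the drawing. C7-N4 breaks, and C8-O5 forms between the oxygen and the methylene end. C8-C6 drops to a single bond, and C6-C7 rises to a double bond. In the product, O5 bridges N4 and C8, and N4 carries no formal charge. C7 is now an alkene carbon bearing the aryl ring and one hydrogen, with the aryl ring and C8 drawn trans across the new double bond.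

Both barriers are electronic energies in the gas phase, counted from the reactant at its lowest located minimum, on geometries from B3LYP-D3(BJ)/def2-SVP. At B3LYP-D3(BJ)/def2-SVP this step's barrier is 6.3 kcal/mol, at B3LYP-D3(BJ)/def2-TZVP 7.4 kcal/mol: a move by +1.1 kcal/mol. The 33 steps of its class computed alike show +2.4 kcal/mol in the median for that change, eight of ten between +1.1 kcal/mol and +3.2 kcal/mol: this step lies at the lower edge of that span. With the median of the class added, the barrier at B3LYP-D3(BJ)/def2-SVP met the one at B3LYP-D3(BJ)/def2-TZVP within 1.3 kcal/mol in eight of ten or more of the counted steps; the same sum and allowance serve for a next step computed alike. With nothing added this step's barriers at B3LYP-D3(BJ)/def2-SVP and at B3LYP-D3(BJ)/def2-TZVP lie 1.1 kcal/mol apart; adding the median gives 8.7 kcal/mol and leaves 1.3 kcal/mol: within the allowance; here the barrier at B3LYP-D3(BJ)/def2-SVP taken as it is lies nearer than the sum. The 33 steps counted include this step. This step's barrier is better taken from ωB97M-V/def2-TZVP, which on the same geometries gives 15.7 kcal/mol.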